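Start with the drawing, and read off which groups sit on the reacting atoms: `COC/[CH:8]=[CH:9]/[CH:1]=[CH2:4].O=C[C:7](F)=[CH2:6]>>COC[C@H:8]1[CH:9]=[CH:1][CH2:4][CH2:6][C@:7]1(F)C=O`. In the partner `[CH2:6]=[C:7](F)C=O`, C7 carries a fluorine and a formyl group, and C6 is a plain methylene end. The chain `[CH2:4]=[CH:1]/[CH:9]=[CH:8]/COC` has C4 as its free methylene end, and at the opposite terminus stands C8 with its methoxymethyl group.

What do you change? Only that group. Swap it for acetoxy and you have `[CH2:4]=[CH:1]/[CH:9]=[CH:8]/OC(C)=O`. Where does the change sit? On C8 itself, an atom that gains a bond: C8-C7 forms, and so does C4-C6. Now look at what touches C8. In the acetoxy member an oxygen is bonded to C8, and in the methoxymethyl member a saturated carbon stands between C8 and the oxygen.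

What would the structures lead you to expect? The forecaster reasoned that the acetoxy oxygen would feed a lone pair into the diene despite the pull of the ester carbonyl. It reasoned that this should raise the filled orbital of the diene and put amplitude at C4. The forecaster thought the methoxymethyl oxygen would be insulated from the pi system by the saturated carbon. The forecaster concluded that the acetoxy member would have the lower barrier by a clear gap.

Now the energies. What follows is electronic energy at ωB97M-V/def2-TZVP on geometries from B3LYP-D3(BJ)/def2-SVP in the gas phase, with each barrier counted from the separated molecules, wherever nothing else is named. Each member's transition state is the exo one; the endo paths are not compared here. On the order of the two members, the blind forecast that the acetoxy member would have the lower barrier does not hold: the barrier in electronic energy above the separated molecules at ωB97M-V/def2-TZVP//B3LYP-D3(BJ)/def2-SVP in the gas phase for the methoxymethyl member, 17.4 kcal/mol, is lower than that for the acetoxy member, 18.7 kcal/mol. The blind forecast of 2.5 kcal/mol for the gap by which the acetoxy member would lie below the other, both barriers taken in electronic energy above the separated molecules at ωB97M-V/def2-TZVP//B3LYP-D3(BJ)/def2-SVP in the gas phase, came out 3.8 kcal/mol too large. Read from one member to the other, the barrier in electronic energy above the separated molecules at ωB97M-V/def2-TZVP//B3LYP-D3(BJ)/def2-SVP in the gas phase of the methoxymethyl member lies 1.3 kcal/mol below that of the acetoxy member.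

Next you turn to the transition states, and you need one convention: by bond order is meant the Wiberg bond order in the IAO basis, by charge the IAO charge, at B3LYP-D3(BJ)/def2-SVP. Which bond do you ask about now? Take the one at the atom that carries the changed group. C8-C7 at the transition state of the acetoxy member, 2.73 Å, is longer than that bond at the transition state of the methoxymethyl member, 2.57 Å. And the new bond at the other end of the diene? C4-C6 at the transition state of the methoxymethyl member, 2.06 Å, is longer than that bond at the transition state of the acetoxy member, 1.99 Å. How do the two bonds stand within each member? C4-C6 is further along than C8-C7 at the transition state of the methoxymethyl member, and at the transition state of the acetoxy member, C4-C6 is further along than C8-C7. The transition state is early in both members.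

What about C8 itself, the atom where you made the change? The charge on C8 at the transition state of the methoxymethyl member, -0.12 e, is more negative than that at the transition state of the acetoxy member, 0.07 e. The two members are about the same in the charge on C4, the charge on C6 and the charge on C7, all at the transition state.

And where does the step end? The reaction energy in electronic energy between the separate, relaxed molecules of the two sides at ωB97M-V/def2-TZVP//B3LYP-D3(BJ)/def2-SVP in the gas phase for the acetoxy member, -47.1 kcal/mol, is higher than that for the methoxymethyl member, -50.8 kcal/mol.

Does the C4-C6 distance at the transition state go along with the barrier?

In this pair the lower barrier in electronic energy above the separated molecules at ωB97M-V/def2-TZVP//B3LYP-D3(BJ)/def2-SVP in the gas phase goes with the longer C4-C6 distance at the transition state.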